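On seeing the two structures, the forecaster thought of a rearrangement in which all the changes would happen in one cyclic array. Let us put the molecule on the board: the reactant is `C[C:2]([O:3][C@@H:5](C(=O)C(F)(F)F)[CH:6]=[CH2:7])=[CH2:4]` and the product is `C[C:2](=[O:3])[CH2:4][CH2:7]/[CH:6]=[CH:5]/C(=O)C(F)(F)F`. We read the connectivity off the drawing. C2 bears a methyl group, carries the methylene end C4 by a double bond, and is joined through O3 to C5. C5 bears the trifluoroacetyl group and the vinyl unit made of C6 and C7. On the way to the product C4-C7 forms and O3-C5 breaks. C2-O3 rises to a double bond, and so does C5-C6. C4-C2 drops to a single bond, and C6-C7 does the same. The reacting atoms make a ring of six atoms at the transition state, and the path we look at is the chair with the trifluoroacetyl carbonyl group s-cis to the developing C5-C6 double bond.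

Now the reasoning from the structures alone. The forecaster reasoned that the methyl group on C2 would feed electron density into the enol ether and support the carbonyl group as it develops. It reasoned that the trifluoroacetyl group on C5 would stabilise whatever radical or anionic character gathers there as the carbon-oxygen bond stretches. The forecaster argued that such a group would let the breaking run somewhat in front of the making. The breaking bond was therefore expected to be clearly stretched, and the new carbon-carbon contact was expected to stay quite long. On the position of the saddle point the forecaster pictured two pulls. A conjugated enone product should make the reaction strongly exergonic and should draw the saddle point toward the reactant side. The substituents, the forecaster thought, would at the same time slacken both partial bonds. Weighing the two, the forecaster concluded that the transition state would be central. For the barrier the forecaster assumed the unsubstituted allyl vinyl ether as the reference, and it reasoned that the two substituents should jointly take several units off that value.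

We turn to the geometry, beginning with the new carbon-carbon contact. The optimised saddle point has a C4-C7 distance of 2.52 Å at the transition state, against a C4-C7 distance of 1.54 Å at the product end of the path. On this contact, the blind forecast of 2.30 Å for C4-C7 at the transition state is 0.22 Å shorter than the calculated value. Next we ask about the ether bond. It starts from an O3-C5 distance of 1.42 Å at the reactant end of the path, and the calculation finds an O3-C5 distance of 1.89 Å at the transition state. The forecast of 2.02 Å for O3-C5 is 0.13 Å longer than the calculated value and counts as a hit.

Lengths are one measure of how much has happened; bond orders are another, and we need a convention for them: charges are IAO charges and bond orders are Wiberg bond orders in the IAO basis, at B3LYP-D3(BJ)/def2-SVP. Around the ring we have a bond order of 0.24 for C4-C7 at the transition state and a bond order of 0.46 for O3-C5. The four bonds that only change their order come next. On the oxygen side we find a bond order of 1.31 for C2-O3 and a bond order of 1.54 for C4-C2. On the allyl side we find a bond order of 1.29 for C5-C6 and a bond order of 1.63 for C6-C7. Expressed as progress, C4-C7 stands at 24% of its change in bond order, while O3-C5 stands at 51% of its change in bond order. As for the sequence, along the path C4-C7 lags behind O3-C5, and the path has a single stage. The computed measure of evenness is a synchronicity of 0.64 at the transition state. Over both bonds, the two forming and breaking bonds have made 38% of their change in bond order on average at the transition state. Where does that put the saddle point along the path? The blind forecast that the transition state would be central does not hold: this is an early transition state.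

The energies remain, and we fix how they are counted: the level is M06-2X/def2-TZVP//B3LYP-D3(BJ)/def2-SVP in the gas phase and the energies are given in free energy (harmonic, 1 atm), unless something else is named; a barrier is counted from the reactant at its lowest located minimum. From reactant to product we have a -25.2 kcal/mol reaction energy in free energy (harmonic, 1 atm) between the separate, relaxed molecules of the two sides at M06-2X/def2-TZVP//B3LYP-D3(BJ)/def2-SVP in the gas phase. The climb to the chair saddle point comes out as a barrier of 29.5 kcal/mol in free energy (harmonic, 1 atm) above the reactant at its lowest located minimum at M06-2X/def2-TZVP//B3LYP-D3(BJ)/def2-SVP in the gas phase. Set against this number, the blind forecast of 25.5 kcal/mol for the barrier in free energy (harmonic, 1 atm) above the reactant at its lowest located minimum at M06-2X/def2-TZVP//B3LYP-D3(BJ)/def2-SVP in the gas phase lies 4.0 kcal/mol under the calculated value.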